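`O=c1o[cH:2][cH:1][cH:8][cH:3]1.C1CC1[C:4]#[CH:5]>>O=C1O[C@@H:2]2[CH:1]=[CH:8][C@H:3]1[C:4](C1CC1)=[CH:5]2`

`O=c1o[cH:2][cH:1][cH:8][cH:3]1.[CH:4]#[CH:5]>>O=C1O[C@H:2]2[CH:1]=[CH:8][C@@H:3]1[CH:4]=[CH:5]2`

One class holds both reactions shown: taken from left to right as drawn, either one is a Diels-Alder reaction of a 2-pyrone with an alkyne.

One group is swapped between the two drawings: the cyclopropyl member carries a cyclopropyl ring on C4 of the alkyne, and the hydrogen member carries a hydrogen there. On the left-hand side of each reaction stand two separate molecules, the pyrone and the alkyne. The pyrone ring runs from the carbonyl carbon through the ring oxygen to C2, C1, C8 and C3, and back to the carbonyl carbon. On the right-hand side of each stands one molecule, a bridged bicyclic lactone. Two bonds form: C3-C4 and C2-C5. C3 is the ring carbon next to the carbonyl, C2 the ring carbon next to the ring oxygen, and the two alkyne carbons span the pyrone ring between them as a two-carbon bridge. A new ring of six carbons has closed. C4-C5, a triple bond on the left, is a double bond on the right. In the pyrone ring, C3-C8 drops to a single bond, C1-C2 drops to a single bond, and C8-C1 rises to a double bond. Every connection between atoms on the left is still present on the right. The cyclopropyl group sits directly on C4, an atom whose bonds change: on an alkyne carbon at the left, and at the right on the carbon of the new double bond that is joined to C3.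

Gas phase and electronic energy are common to the four reaction energies; which member has the lower, that is the more negative, reaction energy is said only for differences above 1.0 kcal/mol; one definition serves both members: right-hand side less left-hand side, taken between the separate, relaxed molecules of the two sides; the four numbers rest on the structures optimised at B3LYP-D3(BJ)/def2-SVP.

At B3LYP/def2-SVP the reaction energy of the cyclopropyl member is -28.7 kcal/mol and that of the hydrogen member -31.5 kcal/mol; the difference comes to 2.8 kcal/mol, and the lower value belongs to the hydrogen member.

At B3LYP-D3(BJ)/def2-SVP, -37.4 kcal/mol is computed as the reaction energy of the cyclopropyl member, -37.4 kcal/mol as that of the hydrogen member; the two are the same to the tenth: too close to call.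

Run the hydrogen member's reaction forwards and the cyclopropyl member's backwards, on paper: the energy of that exchange is the hydrogen member's reaction energy less the cyclopropyl member's.

Putting B3LYP-D3(BJ)/def2-SVP in place of B3LYP/def2-SVP shifts the cyclopropyl member's reaction energy by -8.7 kcal/mol and the hydrogen member's by -5.9 kcal/mol; the difference reads -2.8 kcal/mol at B3LYP/def2-SVP and 0.0 kcal/mol at B3LYP-D3(BJ)/def2-SVP and so changes by 2.8 kcal/mol.

From 320 reactions of this class 550 pairs were formed and counted: a pair's difference changes by a median of 1.2 kcal/mol, against 8.9 kcal/mol for a reaction energy alone, both as sizes; in eight pairs out of ten the change is 2.3 kcal/mol or less; 433 pairs can be ranked at B3LYP/def2-SVP, and at B3LYP-D3(BJ)/def2-SVP the ranking is unchanged in 377, reversed in 4 and lost, as too close, in 52; the pairs counted for the class include this pair.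

In the case of one more pair from this class, take the difference at B3LYP-D3(BJ)/def2-SVP to be its value at B3LYP/def2-SVP: within 2.3 kcal/mol of that value eight times out of ten; in 377 of the 433 ranked pairs the lower member stays the same; single reaction energies are shifted at least twice as much, 8.9 kcal/mol against 1.2 kcal/mol in the median; agreement between the two settings is counted; the accuracy of either level is a separate matter.

Carried over unchanged, this pair's difference would be off by 2.8 kcal/mol, outside the 2.3 kcal/mol allowed; the ranking that can be given at B3LYP/def2-SVP, with the hydrogen member lower, is too close to call at B3LYP-D3(BJ)/def2-SVP.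

How often such an estimate holds was counted on some computed cases of the class; for further cases it may hold less often.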